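Look at what sits on the reacting atoms of the two molecules on the left, and at the one molecule on the right: `[CH:8]#[N+:1][CH2-:6].COc1cccc([C:7]#[CH:9])c1>>COc1cccc([C:7]2=[CH:9][CH2:6][N:1]=[CH:8]2)c1`. The step drawn here, read from left to right, is a 1,3-dipolar cycloaddition of a nitrile ylide to an alkyne.

What does the ylide `[CH:8]#[N+:1][CH2-:6]` carry? C8 at one end bears one hydrogen, C6 at the other end is a methylene carbon with the formal negative charge, and N1 between them has the formal positive charge. And the alkyne `[CH:9]#[C:7]c1cccc(OC)c1`? Its terminal carbon C9 bears one hydrogen, and C7 bears a benzene ring, on which a methoxy group stands meta to the alkyne.

Which bonds are new on the right? You find two: C8-C7 forms, joining the hydrogen-bearing end of the ylide to the alkyne carbon with the benzene ring, and C6-C9 forms, joining the methylene end to the terminal alkyne carbon. What becomes of the multiple bonds? C7-C9, a triple bond in the alkyne, stands as a double bond in the product, and the triple bond of the ylide stands as a double bond there too.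

Now read the right side as a whole. The product `COc1cccc(C2=CCN=C2)c1` holds a five-membered ring of four carbons and one nitrogen. Its drawing carries no formal charge.

Throughout this class two molecules become one; everything here is at B3LYP-D3(BJ)/def2-SVP in the gas phase, the geometries and harmonic frequencies too; each reaction energy is the difference between the separate, relaxed molecules of the two sides: what the product side has, less what the reactant side has. A correction of +6.2 kcal/mol leads from this step's reaction energy of -91.8 kcal/mol in electronic energy to -85.6 kcal/mol with zero-point energy. Every vibration keeps some energy even at absolute zero, its zero-point energy; one molecule made from two has more vibrations than the two had together. Across all classes, over 22,029 computed steps in which two molecules become one (none larger than 28 non-hydrogen atoms), the corrections have their median at +4.5 kcal/mol; +3.4 kcal/mol to +5.6 kcal/mol holds four in five; where no class is known, add 4.5 kcal/mol to the electronic reaction energy and keep a margin of 1.1 kcal/mol. That count is mostly of cycloadditions, though, and a whole class of any kind can lie outside its margin. In this one class 296 steps are counted: median correction +5.7 kcal/mol, four fifths of them between +5.4 kcal/mol and +6.4 kcal/mol; this step lies inside that range. Knowing the class sharpens the estimate: add 5.7 kcal/mol to the electronic reaction energy of a further step to reach the one with zero-point energy, margin 0.7 kcal/mol (how far that range reaches from its median); it is the correction's spread that the margin measures: how accurate the reaction energy is at this level is another matter. This step by the coarser rule: -87.3 kcal/mol, against -85.6 kcal/mol from the calculation, a gap of 1.7 kcal/mol, outside that rule's margin of 1.1 kcal/mol. By the class's median, -91.8 kcal/mol plus 5.7 kcal/mol, the estimate for this step is -86.1 kcal/mol: a gap of 0.5 kcal/mol to the computed -85.6 kcal/mol, inside the class's margin of 0.7 kcal/mol; on this step the class's rule is the closer of the two.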